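`c1csc([C:8]#[N+:7][O-:9])c1.CC[C:1](C)=[S:3]`

A thiophene ring sits on C8, next to N7 and O9, and a methyl and an ethyl group sit on C1, next to S3, in `c1csc([C:8]#[N+:7][O-:9])c1.CC[C:1](C)=[S:3]>>CC[C@:1]1(C)[O:9][N:7]=[C:8](c2cccs2)[S:3]1`. N7 carries the plus charge and O9 the minus charge, while C1 and S3 share a double bond. The product ring has five atoms: C1, S3, C8, N7 and O9. C8-S3 forms and O9-C1 forms, S3-C1 drops to a single bond, and C8-N7 drops from a triple to a double bond. As drawn, from left to right, this step is a 1,3-dipolar cycloaddition of a nitrile oxide to a thiocarbonyl group.

How high is the barrier to this step? And when a chemist asks for "the barrier", which of the possible figures for this one saddle point is meant? Here the level is ωB97M-V/def2-TZVP//B3LYP-D3(BJ)/def2-SVP in the gas phase, energies are told in electronic energy and a barrier is measured from the separated molecules, save where something else is named. On that count, the calculation finds a barrier that comes to 3.4 kcal/mol in electronic energy above the separated molecules at ωB97M-V/def2-TZVP//B3LYP-D3(BJ)/def2-SVP in the gas phase.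

Now I go through the kinds of energy, one at a time. Zero-point energy is the vibrational energy that a molecule keeps even at absolute zero. With that term in, the step shows a barrier that comes to 3.9 kcal/mol in electronic energy with zero-point energy above the separated molecules at ωB97M-V/def2-TZVP//B3LYP-D3(BJ)/def2-SVP in the gas phase. Enthalpy comes next, with a barrier that comes to 3.7 kcal/mol in enthalpy above the separated molecules at ωB97M-V/def2-TZVP//B3LYP-D3(BJ)/def2-SVP in the gas phase. Free energy is the figure I plan with, and here the step has a barrier that comes to 16.3 kcal/mol in free energy (harmonic, 1 atm) above the separated molecules at ωB97M-V/def2-TZVP//B3LYP-D3(BJ)/def2-SVP in the gas phase. Treating the low modes another way gives a barrier that comes to 17.4 kcal/mol in free energy (low modes after Grimme, 1 atm) above the separated molecules at ωB97M-V/def2-TZVP//B3LYP-D3(BJ)/def2-SVP in the gas phase. The standard state is the last choice, and the two entries for it are a barrier that comes to 14.4 kcal/mol in free energy (harmonic, 1 M) above the separated molecules at ωB97M-V/def2-TZVP//B3LYP-D3(BJ)/def2-SVP in the gas phase and a barrier that comes to 15.5 kcal/mol in free energy (low modes after Grimme, 1 M) above the separated molecules at ωB97M-V/def2-TZVP//B3LYP-D3(BJ)/def2-SVP in the gas phase.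

Then there is the question of where the count starts. The two partners also form a complex, and that starting point gives a barrier that comes to 10.0 kcal/mol in electronic energy above the complex of the two partners at ωB97M-V/def2-TZVP//B3LYP-D3(BJ)/def2-SVP in the gas phase. In free energy, the same start gives a barrier that comes to 11.7 kcal/mol in free energy (harmonic, 1 atm) above the complex of the two partners at ωB97M-V/def2-TZVP//B3LYP-D3(BJ)/def2-SVP in the gas phase. Counted from the complex of the two partners the barrier in electronic energy at B3LYP-D3(BJ)/def2-SVP in the gas phase is 9.3 kcal/mol higher than counted from the separated molecules. The depth of the complex is no sharp number here: in a double-zeta basis close partners borrow each other's basis functions, and that lowers both the complex and the transition state by a few kcal/mol against the separated molecules.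

Where does the step lead? The path shows a reaction energy of -43.0 kcal/mol in electronic energy between the minima at the two ends of the path at ωB97M-V/def2-TZVP//B3LYP-D3(BJ)/def2-SVP in the gas phase. The calculation also reports a reaction energy of -32.4 kcal/mol in electronic energy between the minima at the two ends of the path at B3LYP-D3(BJ)/def2-SVP in the gas phase.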